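`CO/[CH:1]=[CH:9]/[CH:3]=[CH2:8].[CH2:7]=[CH2:5]`

Two bonds have to be made: C8-C7 forms and C1-C5 forms, joining the two ends of `[CH2:8]=[CH:3]/[CH:9]=[CH:1]/OC` to the two carbons of `[CH2:7]=[CH2:5]`. On the way to `CO[C@@H:1]1[CH:9]=[CH:3][CH2:8][CH2:7][CH2:5]1`, C8-C3 drops to a single bond, C9-C1 drops to a single bond and C7-C5 drops to a single bond, while C3-C9 rises to a double bond. C1 carries the methoxy group, C8 is a plain methylene end. At the saddle point the reacting atoms form a ring of six atoms.

What has to be known before any height is quoted? The convention. Here energies are given in electronic energy at B3LYP-D3(BJ)/def2-SVP in the gas phase, unless something else is named, and a barrier is counted from the separated molecules. The saddle point and the minima on both sides were optimised at B3LYP-D3(BJ)/def2-SVP, and every other level is a single point on those structures.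

How high is the climb at the level of the geometries? The calculation gives a barrier in electronic energy above the separated molecules at B3LYP-D3(BJ)/def2-SVP in the gas phase that comes to 17.5 kcal/mol. And what does the ring closure return? It gives a reaction energy in electronic energy between the separate, relaxed molecules of the two sides at B3LYP-D3(BJ)/def2-SVP in the gas phase that comes to -41.7 kcal/mol.

How firmly does that number stand once the level is changed? Take the neighbour by name to begin with. The calculation gives a barrier in electronic energy above the separated molecules at B3LYP/def2-SVP//B3LYP-D3(BJ)/def2-SVP in the gas phase that comes to 25.0 kcal/mol. As for the shift, set against B3LYP-D3(BJ)/def2-SVP, B3LYP/def2-SVP//B3LYP-D3(BJ)/def2-SVP raises the barrier, counted from the separated molecules, by 7.5 kcal/mol, both in electronic energy in the gas phase. The reaction energy there is a reaction energy in electronic energy between the separate, relaxed molecules of the two sides at B3LYP/def2-SVP//B3LYP-D3(BJ)/def2-SVP in the gas phase that comes to -35.5 kcal/mol.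

What does another functional in the same basis set say? The calculation gives a barrier in electronic energy above the separated molecules at M06-2X/def2-SVP//B3LYP-D3(BJ)/def2-SVP in the gas phase that comes to 19.7 kcal/mol. For this level, set against B3LYP-D3(BJ)/def2-SVP, M06-2X/def2-SVP//B3LYP-D3(BJ)/def2-SVP raises the barrier, counted from the separated molecules, by 2.2 kcal/mol, both in electronic energy in the gas phase. Its answer for the two sides is a reaction energy in electronic energy between the separate, relaxed molecules of the two sides at M06-2X/def2-SVP//B3LYP-D3(BJ)/def2-SVP in the gas phase that comes to -46.1 kcal/mol.

Which way does the next one go? The calculation gives a barrier in electronic energy above the separated molecules at PBE0-D3(BJ)/def2-SVP//B3LYP-D3(BJ)/def2-SVP in the gas phase that comes to 15.4 kcal/mol. For this level, set against B3LYP-D3(BJ)/def2-SVP, PBE0-D3(BJ)/def2-SVP//B3LYP-D3(BJ)/def2-SVP lowers the barrier, counted from the separated molecules, by 2.1 kcal/mol, both in electronic energy in the gas phase. Beside it stands a reaction energy in electronic energy between the separate, relaxed molecules of the two sides at PBE0-D3(BJ)/def2-SVP//B3LYP-D3(BJ)/def2-SVP in the gas phase that comes to -51.2 kcal/mol.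

One level remains, and it changes the basis set as well. What is the barrier there? The calculation gives a barrier in electronic energy above the separated molecules at ωB97X-D/def2-TZVP//B3LYP-D3(BJ)/def2-SVP in the gas phase that comes to 24.1 kcal/mol. The reaction energy is a reaction energy in electronic energy between the separate, relaxed molecules of the two sides at ωB97X-D/def2-TZVP//B3LYP-D3(BJ)/def2-SVP in the gas phase that comes to -42.2 kcal/mol. As for the shift, set against B3LYP-D3(BJ)/def2-SVP, ωB97X-D/def2-TZVP//B3LYP-D3(BJ)/def2-SVP raises the barrier, counted from the separated molecules, by 6.6 kcal/mol, both in electronic energy in the gas phase.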